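Note to self: one saddle point, several barriers, keep them apart.

What is drawn: `C[Si](C)(C)[C@H:9]1[C:7](C)=[C:4](C)[C:6]1=O>>C[Si](C)(C)/[CH:9]=[C:7](\C)[C:4](C)=[C:6]=O`. The four-membered ring runs C9, C7, C4, C6. C9 carries the trimethylsilyl group and one hydrogen, C7 and C4 carry a methyl group each, and C6 is the carbonyl carbon. The silyl-bearing carbon and the carbonyl carbon are neighbours in the ring, and C6-C9 breaks. In the same step, C4-C7 drops to a single bond, while C7-C9 and C6-C4 each rise to a double bond. The silicon stays on C9 and the oxygen stays on C6 from one side of the arrow to the other.

As drawn, from left to right, this step is an electrocyclic ring opening of a cyclobutenone to a vinylketene.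

How high is the saddle point above the ring? How far does that number move when the kind of energy changes? And how far does it move when the level of theory changes on the same geometries?

My convention for these notes: the level here is ωB97M-V/def2-TZVP//B3LYP-D3(BJ)/def2-SVP in the gas phase and the kind of energy electronic energy, save where another is named; a barrier is measured from the reactant at its lowest located minimum. The calculation gives a barrier of 30.5 kcal/mol above the reactant at its lowest located minimum, in electronic energy at ωB97M-V/def2-TZVP//B3LYP-D3(BJ)/def2-SVP in the gas phase.

Now the kinds of energy, one rung at a time. Zero-point energy enters with a barrier of 29.0 kcal/mol above the reactant at its lowest located minimum, in electronic energy with zero-point energy at ωB97M-V/def2-TZVP//B3LYP-D3(BJ)/def2-SVP in the gas phase. Enthalpy is the next rung, and it comes out as a barrier of 29.1 kcal/mol above the reactant at its lowest located minimum, in enthalpy at ωB97M-V/def2-TZVP//B3LYP-D3(BJ)/def2-SVP in the gas phase. The free energy stands at a barrier of 28.6 kcal/mol above the reactant at its lowest located minimum, in free energy (harmonic, 1 atm) at ωB97M-V/def2-TZVP//B3LYP-D3(BJ)/def2-SVP in the gas phase. Treating the low modes separately brings a barrier of 28.8 kcal/mol above the reactant at its lowest located minimum, in free energy (low modes after Grimme, 1 atm) at ωB97M-V/def2-TZVP//B3LYP-D3(BJ)/def2-SVP in the gas phase.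

For a dissolved species, the standard state is the fixed concentration at which the free energy of each species is counted. On that footing, the harmonic treatment has a barrier of 28.6 kcal/mol above the reactant at its lowest located minimum, in free energy (harmonic, 1 M) at ωB97M-V/def2-TZVP//B3LYP-D3(BJ)/def2-SVP in the gas phase. The low-mode treatment has a barrier of 28.8 kcal/mol above the reactant at its lowest located minimum, in free energy (low modes after Grimme, 1 M) at ωB97M-V/def2-TZVP//B3LYP-D3(BJ)/def2-SVP in the gas phase.

The same rungs can also be walked at the level that produced the geometries. At B3LYP-D3(BJ)/def2-SVP in the gas phase, electronic energy with zero-point energy in place of electronic energy lowers the barrier, counted from the reactant at its lowest located minimum, by 1.5 kcal/mol. At B3LYP-D3(BJ)/def2-SVP in the gas phase, enthalpy in place of electronic energy lowers the barrier, counted from the reactant at its lowest located minimum, by 1.4 kcal/mol. At B3LYP-D3(BJ)/def2-SVP in the gas phase, free energy (harmonic, 1 atm) in place of electronic energy lowers the barrier, counted from the reactant at its lowest located minimum, by 1.9 kcal/mol.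

Next, hold the geometries fixed and swap the method for the energy alone. On the geometries optimised at B3LYP-D3(BJ)/def2-SVP, the saddle point's and those of the minima on both sides, the barrier in electronic energy above the reactant at its lowest located minimum in the gas phase comes to 27.5 kcal/mol at B3LYP-D3(BJ)/def2-SVP, 27.6 kcal/mol at B3LYP-D3(BJ)/6-31G(d), 30.9 kcal/mol at PBE0-D3(BJ)/def2-SVP, 31.7 kcal/mol at ωB97X-D/6-311+G(d,p) and 30.5 kcal/mol at ωB97M-V/def2-TZVP. Taking the geometry's own level as the reference, in electronic energy in the gas phase, the change from B3LYP-D3(BJ)/def2-SVP to B3LYP-D3(BJ)/6-31G(d)//B3LYP-D3(BJ)/def2-SVP moves the barrier, counted from the reactant at its lowest located minimum, by 0.1 kcal/mol, which counts as about the same. For the second comparison, in electronic energy in the gas phase, the change from B3LYP-D3(BJ)/def2-SVP to PBE0-D3(BJ)/def2-SVP//B3LYP-D3(BJ)/def2-SVP raises the barrier, counted from the reactant at its lowest located minimum, by 3.4 kcal/mol. For the third, in electronic energy in the gas phase, the change from B3LYP-D3(BJ)/def2-SVP to ωB97X-D/6-311+G(d,p)//B3LYP-D3(BJ)/def2-SVP raises the barrier, counted from the reactant at its lowest located minimum, by 4.2 kcal/mol.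

Last question: where does the step lead? It leads to the open chain, with the trimethylsilyl group on C9 and the ketene end at C6. The geometry's own level gives a reaction energy of 7.2 kcal/mol between the minima at the two ends of the path, in electronic energy at B3LYP-D3(BJ)/def2-SVP in the gas phase. The convention level gives a reaction energy of 8.3 kcal/mol between the minima at the two ends of the path, in electronic energy at ωB97M-V/def2-TZVP//B3LYP-D3(BJ)/def2-SVP in the gas phase.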